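Which groups sit on the reacting atoms can be read from the drawn step `C[C:2](C[C:8](N)=[O:9])([CH:6]=O)[NH2:7]>>[H]/[N:7]=[C:2](\C)C[C:8](N)([OH:9])[CH:6]=O`. The class of this step gathers steps that start from one molecule, drawn from a public data set and recomputed alike, in each of which, as here, a carbon-carbon bond forms, a hydrogen-oxygen bond forms, a carbon-carbon bond breaks, a hydrogen-nitrogen bond breaks, a carbon-nitrogen single bond becomes a double bond and a carbon-oxygen double bond becomes a single bond. Of a structure only the changing bonds, and which of them have an atom in common, decide on membership; 10 non-hydrogen atoms is the largest member's size. In the reactant, C2 bears four groups: a methyl group, an amino group with N7 as its nitrogen, a formyl group attached through C6, and a methylene group. H7 is one of the two hydrogens on N7. The methylene group links C2 to C8, the carbonyl carbon of a primary amide group, and O9 is the carbonyl oxygen of that group. The reactant is open-chain as drawn. Two bonds break: C2-C6, which detaches the formyl carbon from C2, and N7-H7, which takes H7 from the amino nitrogen. Two bonds form: C8-C6, which joins the formyl carbon to the amide carbon, and O9-H7, which places that hydrogen on the oxygen. C2-N7 rises to a double bond, and C8-O9 drops to a single bond. At the saddle point the reacting atoms form a ring of six atoms. New in the product are an imine unit, in which N7 bears one hydrogen, and a hydroxyl group on C8, which now also bears the formyl group and keeps its amino group.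

Counted from the minimum at the reactant end of the path: electronic energies, gas phase, geometries from B3LYP-D3(BJ)/def2-SVP throughout. This step's barrier reads 68.6 kcal/mol at M06-2X/def2-TZVP and 68.3 kcal/mol at ωB97M-V/def2-TZVP, a move by -0.3 kcal/mol. That move has a median of +0.2 kcal/mol in its class (60 steps computed alike) and runs from -0.9 kcal/mol to +2.9 kcal/mol in eight of ten: this step lies inside that span. In the median the class hardly moves, by +0.2 kcal/mol: what matters is the allowance; what carries over to a next step computed alike is the barrier at M06-2X/def2-TZVP plus the class's median, with an allowance of 2.7 kcal/mol, as an estimate of the barrier at ωB97M-V/def2-TZVP: eight of ten or more of the counted steps lay inside. Left as it stands, this step's 68.6 kcal/mol at M06-2X/def2-TZVP lies 0.3 kcal/mol from its barrier at ωB97M-V/def2-TZVP; adding the median gives 68.8 kcal/mol and leaves 0.5 kcal/mol: within the allowance; on this step the median added makes the miss larger, not smaller. The 60 steps counted include this step.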